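Which bonds have to be made and broken in `O=[C:6]1[CH:5]=[C:2](c2ccccc2)[C@H:1]1c1ccncc1>>O=[C:6]=[CH:5]/[C:2](c1ccccc1)=[CH:1]/c1ccncc1`?

The step drawn here, read from left to right, is an electrocyclic ring opening of a cyclobutenone to a vinylketene.

C6-C1 breaks, and it is the one bond lost. No bond forms between atoms that stand apart on the left. Three further bonds stay in place and change their order: C6-C5, C2-C1 and C5-C2.

What does the molecule on the left hold? Its ring has four members, all carbon: C6, C5, C2 and C1 in turn around the ring, and C1 is bonded to C6. C6 is the carbonyl carbon, with its oxygen outside the ring. C5 carries one hydrogen and is doubly bonded to C2. C2 carries a phenyl group. C1 is the one saturated ring atom: it carries one hydrogen and a pyridine ring, attached through the carbon opposite the pyridine nitrogen, and it is a stereocentre as drawn.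

Where do the substituents stand relative to the breaking bond? That bond ends at C1, the atom with the pyridine ring. The phenyl group stands on the neighbouring atom, C2, joined to C1 by C2-C1. The other end of the breaking bond, C6, bears only its oxygen.

What is new on the right? The ring is gone, and C6, C5, C2 and C1 form an open chain. C6-C5 rises to a double bond, so C6 now carries two double bonds, one to oxygen and one to C5. C5-C2 drops to a single bond. C2-C1 rises to a double bond, and C1 is no longer a stereocentre.

Counted from the minimum at the reactant end of the path: electronic energies, gas phase, geometries from B3LYP-D3(BJ)/def2-SVP throughout.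

This step's barrier is 20.4 kcal/mol at B3LYP/def2-SVP and 19.8 kcal/mol at B3LYP-D3(BJ)/def2-SVP: it moves by -0.6 kcal/mol.

The class's own record, 91 steps computed alike: a median move of -0.6 kcal/mol, eight of ten from -1.0 kcal/mol to -0.3 kcal/mol: this step lies inside that span.

For a next step of this class computed alike: add the class's median to the barrier at B3LYP/def2-SVP and allow for 0.4 kcal/mol: so near the sum came to the barrier at B3LYP-D3(BJ)/def2-SVP in eight of ten or more of these steps.

On this step itself 20.4 kcal/mol with the median added gives 19.8 kcal/mol, 0.0 kcal/mol from the 19.8 kcal/mol at B3LYP-D3(BJ)/def2-SVP: within that allowance.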